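In `C1CC1[N+:3](=[CH2:2])[O-:8].C[C:1]#[C:7]Br>>C[C:1]1=[C:7](Br)[CH2:2][N:3](C2CC2)[O:8]1`, what does it take to make C2-C7 and O8-C1, and what barrier does the step have?

The step drawn here, read from left to right, is a 1,3-dipolar cycloaddition of a nitrone to an alkyne.

Take the bonds in turn. C2-C7 forms and O8-C1 forms; those are the two new bonds, and nothing in the drawing breaks outright. C2-N3 drops to a single bond. C7-C1 drops to a double bond. N3-O8 is drawn as a single bond on both sides of the arrow.

Now the two molecules. The nitrone `[CH2:2]=[N+:3]([O-:8])C1CC1` offers a chain of three atoms: C2, N3 and O8. C2 is a methylene end with two hydrogens, double-bonded to N3. N3 carries the formal positive charge, and O8, bonded to N3 alone, carries the formal negative charge. The third substituent on N3 is a cyclopropyl group, a three-membered carbon ring that keeps all its bonds in the drawing. The alkyne `C[C:1]#[C:7]Br` has two different ends: C1 carries a methyl group, C7 carries a bromine atom, and a triple bond joins them. The pairing as drawn puts C2 on the bromine-bearing C7 and O8 on the methyl-bearing C1.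

The product `C[C:1]1=[C:7](Br)[CH2:2][N:3](C2CC2)[O:8]1` holds a new ring of five atoms, running O8, C1, C7, C2, N3. In that ring C1 bears the methyl group and C7 the bromine atom, C2 is a ring methylene, and N3, still bearing the cyclopropyl group, has lost its formal charge, as has O8.

Barriers from the separated molecules, in electronic energy, in the gas phase, on geometries optimised at B3LYP-D3(BJ)/def2-SVP. Between B3LYP/def2-SVP and B3LYP-D3(BJ)/def2-SVP this step's barrier moves by -7.3 kcal/mol: from 15.3 kcal/mol to 8.0 kcal/mol. For that change the class's median is -7.7 kcal/mol over 194 steps computed alike; eight of ten lie between -9.1 kcal/mol and -6.1 kcal/mol; this step lies inside that span. The barrier at B3LYP/def2-SVP with the class's median added came within 1.6 kcal/mol of the barrier at B3LYP-D3(BJ)/def2-SVP in eight of ten or more of these steps: allow for as much on a next step of the class. This step's own sum, 7.6 kcal/mol, misses its barrier at B3LYP-D3(BJ)/def2-SVP by 0.4 kcal/mol: within the allowance.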